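A: The forecaster could see the structures, the bonds that change, the level and the medium. It could see no number of the calculation.

B: Then draw what it had in front of it.

A: The step as drawn is `c1coc([C@@H:5]([CH3:2])[O:1][CH:9]=[O:6])c1>>c1coc([CH:5]=[CH2:2])c1.[O:1]=[CH:9][OH:6]`.

B: What kind of step is that?

A: As drawn, from left to right, this step is an ester pyrolysis (syn elimination of an acid from a carboxylic or carbonic ester).

B: Walk me through the atoms.

A: C5 carries the furan ring, the methyl carbon C2 and the ester oxygen O1. O1 is joined to C9, and C9 carries the carbonyl oxygen O6. H2 is bonded to C2. H2-O6 forms, while H2-C2 and C5-O1 break. What leaves the step is `C=Cc1ccco1` and `O=CO`.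

B: What did the forecaster make of those structures?

A: The forecaster pictured one cyclic transition state of six atoms, with O6 reaching over to H2 as C5-O1 stretches. It reasoned that the furan ring on C5 should stabilise positive charge there and put the carbon-oxygen cleavage ahead of the hydrogen transfer. It reasoned that the same ring should ease the barrier. It thought the unactivated hydrogens on C2 would keep the hydrogen transfer the demanding part.

B: And the geometry it had in mind?

A: The forecaster pictured H2 between C2 and O6 with both partial bonds stretched, and it expected H2-O6 to be the shorter of the two. The forecaster concluded that an advanced cleavage and a part-way hydrogen would make the transition state central.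

B: Now the calculation. What happens to the bond that H2 leaves?

A: The computed path starts with H2-C2 measuring 1.10 Å at the reactant end of the path and reaches H2-C2 measuring 1.23 Å at the transition state. The forecast of 1.35 Å for H2-C2 is 0.12 Å longer than the calculated value.

B: And on the oxygen side of H2?

A: The path ends with H2-O6 measuring 0.98 Å at the product end of the path, and the saddle point shows H2-O6 measuring 1.46 Å at the transition state. The forecast of 1.25 Å for H2-O6 is 0.21 Å shorter than the calculated value. The forecast that H2-O6 would be shorter than H2-C2 at the transition state does not hold.

B: What about the bond to the ester oxygen?

A: The optimised structures give C5-O1 measuring 1.46 Å at the reactant end of the path and C5-O1 measuring 2.27 Å at the transition state.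

B: How is H2 placed relative to O1 at that point?

A: The saddle point has an angle H2-C2-C5-O1 of -6° at the transition state.

B: And the bonding there?

A: By bond order is meant the Wiberg bond order in the IAO basis, by charge the IAO charge, at B3LYP-D3(BJ)/def2-SVP. The three drawn changes appear as H2-C2 with a bond order of 0.58 at the transition state, H2-O6 with a bond order of 0.26 and C5-O1 with a bond order of 0.21. The remaining ring bonds appear as C2-C5 with a bond order of 1.27, O1-C9 with a bond order of 1.50 and C9-O6 with a bond order of 1.47.

B: Which atoms carry the charge shift?

A: The ester oxygen has -0.35 e on O1 at the reactant end of the path and -0.53 e on O1 at the transition state. The migrating atom has 0.16 e on H2 at the reactant end of the path and 0.26 e on H2 at the transition state.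

B: Which bond moves first along the path?

A: Along the path C5-O1 changes before H2-C2, and along the path H2-C2 and H2-O6 change together. Overall, the path runs in one stage.

B: How far has each bond come at the saddle point?

A: H2-O6 has made 33% of its change in bond order at the transition state, and H2-C2 has made 39% of its change in bond order. C5-O1 has made 77% of its change in bond order. The three forming and breaking bonds have made 50% of their change in bond order on average. The blind forecast that the transition state would be central holds: the transition state is central.

B: That leaves the energy. What is the convention?

A: The level is PBE0-D3(BJ)/def2-SVP//B3LYP-D3(BJ)/def2-SVP in the gas phase and the energies are given in electronic energy, unless something else is named; a barrier is counted from the minimum at the reactant end of the path.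

B: How does the step come out?

A: For the whole step the calculation has a reaction energy of 9.4 kcal/mol in electronic energy between the minima at the two ends of the path at PBE0-D3(BJ)/def2-SVP//B3LYP-D3(BJ)/def2-SVP in the gas phase. On the way there the path crosses a 40.4 kcal/mol barrier in electronic energy above the minimum at the reactant end of the path at PBE0-D3(BJ)/def2-SVP//B3LYP-D3(BJ)/def2-SVP in the gas phase. The blind forecast of 40.0 kcal/mol for the barrier in electronic energy above the minimum at the reactant end of the path at PBE0-D3(BJ)/def2-SVP//B3LYP-D3(BJ)/def2-SVP in the gas phase lies 0.4 kcal/mol under the calculated value and counts as a hit.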